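`[CuH:3]<-1<-2(<-[P](C(C)C)(C(C)C)CC[P]2(C(C)C)C(C)C)<-[CH2:2]=[CH:4]1CCN/C(NCCCCN)=N\[H]`

A: Cu3 holds H3, two phosphorus atoms and, side-on, the alkene C2-C4. Here is the step: `[CuH:3]<-1<-2(<-[P](C(C)C)(C(C)C)CC[P]2(C(C)C)C(C)C)<-[CH2:2]=[CH:4]1CCN/C(NCCCCN)=N\[H]>>[Cu:3]<-1(<-[P](C(C)C)(CC[P]1(C(C)C)C(C)C)C(C)C)[CH2:2][CH2:4]CCN/C(NCCCCN)=N\[H]`

B: Which ligand owns those phosphorus atoms?

A: In the starting complex Cu3 holds bis(diisopropylphosphino)ethane. C4 also carries a chain that ends in a guanidine with an aminobutyl group.

B: What kind of step is this?

A: What happens here is an insertion of an alkene into a copper-hydrogen bond that leaves copper on the end carbon. As the drawing has it, C4-H3 forms while Cu3-H3 and Cu3-C4 break. In the drawn product, Cu3 holds C2 and both phosphorus atoms, and the former H3 sits on C4.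

B: Which end of the alkene takes H3, and did the calculation decide that?

A: The direction of addition was fixed by the drawing and not found by the calculation, and the direction with Cu3 on C4 is not told here.

B: Did the amine or the guanidine get a turn as well?

A: No other reactive group of the molecule was examined.

B: Which spin state did you use?

A: All three points were treated with paired spins, as a singlet.

B: And the method?

A: Both energies and geometries come from OrbMol v2, a neural network potential; it was trained to reproduce ωB97M-V/def2-TZVPD, and geometries and energies carry a correction from a small network, which learned at that level from related steps but from none that leave copper on the end carbon.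

B: Good, now the shape. What happens at the metal on the way up?

A: In the starting form Cu3-H3 is 1.60 Å, at the top of the barrier 1.62 Å. In the starting form Cu3-C4 is 2.15 Å, at the top of the barrier 2.12 Å.

B: And on the carbon side?

A: C4-H3 is 1.67 Å at the top of the barrier. C4-C2 runs from 1.36 Å in the starting form to 1.42 Å at the top of the barrier.

B: What are the bond lengths in the final form?

A: No bond lengths are given for the end, as too few were checked.

B: Then the energies, please.

A: Barriers are counted from the starting form, in gas-phase electronic energy. The path crosses a saddle point 10.8 kcal/mol above the start. The path was traced from a single initial conformer.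

B: Where does the path end?

A: The second minimum sits 11.5 kcal/mol below the first.

B: Is zero-point energy included in those figures?

A: Zero-point energy is left out of the electronic energies, and a hydrogen moves in this step.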